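Student: Can you walk me through this step, `C[C:4](=[CH2:1])[C-:7](CC#N)[N+:3](C)=[CH2:8]>>C[C:4]1=[C:7](CC#N)[N:3](C)[CH2:8][CH2:1]1`, and tell me how hard it is?

Tutor: Begin with the groups on the drawing. C1 and C8 are the two methylene ends. C1 is doubly bonded to C4, which carries a methyl group. C8 is doubly bonded to N3, which carries a methyl group of its own and a formal positive charge. Between C4 and N3 stands C7, with a formal negative charge and a cyanomethyl group.

Now look at the product, `C[C:4]1=[C:7](CC#N)[N:3](C)[CH2:8][CH2:1]1`. It holds a five-membered ring and no formal charges. One new bond forms, C8-C1. C4-C1 drops to a single bond, N3-C8 drops to a single bond, and C7-C4 rises to a double bond. The methyl group on C4, the one on N3 and the cyanomethyl group on C7 all stay in place.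

As drawn, from left to right, this step is a 1,5-electrocyclisation of a C-vinyl azomethine ylide.

That leaves some open questions. How far apart are C8 and C1 at the transition state? How far has the new bond come there? Where between reactant and product does the transition state lie, and does the path split into separate stages? How high is the climb, and where does the step end?

The optimised structure has C8-C1 at 2.47 Å at the transition state, and the finished ring has C8-C1 at 1.54 Å at the product end of the path.

To judge how far the bonds have moved, note that the charges are IAO charges and the bond orders are of Wiberg's kind, in the IAO basis, at B3LYP-D3(BJ)/def2-SVP. The new bond shows a C8-C1 bond order of 0.41 at the transition state, and C8-C1 has covered 29% of the way to its product bond order. Among the bonds around it, the same structure has a C4-C1 bond order of 1.45, an N3-C8 bond order of 1.31 and a C7-C4 bond order of 1.42.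

Do the two methylene ends shift in charge on the way there? The path opens with C8 with a charge of -0.31 e at the reactant end of the path and C1 with a charge of -0.37 e. Then come C8 with a charge of -0.25 e at the transition state and C1 with a charge of -0.36 e.

As for its place on the path, this is an early transition state, and along the path the bonds change in one stage.

Now the energies: energies are given in free energy (low modes after Grimme, 1 M) at PBE0-D3(BJ)/def2-TZVP//B3LYP-D3(BJ)/def2-SVP in the gas phase and a barrier is counted from the reactant at its lowest located minimum, unless something else is named. For the climb, the calculation finds a barrier of 8.3 kcal/mol above the reactant at its lowest located minimum, in free energy (low modes after Grimme, 1 M) at PBE0-D3(BJ)/def2-TZVP//B3LYP-D3(BJ)/def2-SVP in the gas phase. The step ends with a -45.6 kcal/mol reaction energy between the reactant and the product, each at its lowest located minimum, in free energy (low modes after Grimme, 1 M) at PBE0-D3(BJ)/def2-TZVP//B3LYP-D3(BJ)/def2-SVP in the gas phase.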